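What has to happen in `[H]/N=[CH:7]/[NH:9]/[CH:8]=[N:5]/O>>[H]/N=[CH:7]/[N:5](O)/[CH:8]=[N:9]/[H]`, and how high is the barrier of that step?

Let us take the bonds one by one: C7-N5 has to be made, and N9-C7 has to be broken. In this step, as in every member of its class, a carbon-nitrogen bond forms, a carbon-nitrogen bond breaks, a carbon-nitrogen single bond becomes a double bond and a carbon-nitrogen double bond becomes a single bond; the members are steps that start from one molecule, all from a public data set and recomputed here. The class takes in which changing bonds share an atom and leaves out all else in a structure; in size the members go up to 9 non-hydrogen atoms.

Look at the reactant as an open chain of six non-hydrogen atoms, with an unlabelled nitrogen at one end and the hydroxyl oxygen at the other. That end nitrogen carries one hydrogen and a double bond to C7. C7 bears one hydrogen and is joined by a single bond to N9. N9 carries one hydrogen and links C7 to C8. C8 bears one hydrogen and a double bond to N5, and N5 carries the hydroxyl group. C7 and N5 are not bonded in the reactant: N9 and C8 lie between them along the chain. In the step, C7-N5 forms and N9-C7 breaks, N9-C8 rises to a double bond and C8-N5 drops to a single bond. At the saddle point C7, N5, C8 and N9 form a ring of four atoms. The product has N5 at its centre, bearing C7, C8 and the hydroxyl group, while N9 ends a chain, doubly bonded to C8 and with its one hydrogen.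

Measured from the minimum at the reactant end of the path, the two barriers share one level, B3LYP-D3(BJ)/def2-SVP, which also gave geometries and harmonic frequencies; the gas counts as ideal, 1 atm, 298.15 K; in this class one molecule passes through the saddle point. Zero-point energy, thermal enthalpy and entropy all change on the way up; the first two changes, and minus the temperature times the third, make the electronic barrier a free energy of activation. The electronic barrier of this step, 56.2 kcal/mol, becomes 55.2 kcal/mol in free energy: the correction amounts to -1.0 kcal/mol. Among 76 steps of this class the correction runs from -3.2 kcal/mol to -0.7 kcal/mol in four cases of five, with -1.8 kcal/mol as its median; the step told here lies inside that range. The rule to carry over: electronic barrier less 1.8 kcal/mol gives the barrier in free energy, within 1.4 kcal/mol for at least four in five counted steps. On this step the rule predicts 54.4 kcal/mol, the calculation finds 55.2 kcal/mol, 0.8 kcal/mol away, inside the margin.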